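`N[C@@H](C[CH:2]CCC(=O)NOC(C)(C)C)C(O)=O.C(=O)(OC)[CH:9]=[CH2:1]`

How close do C2 and C1 stand at the transition state of this step? The reaction as drawn is `N[C@@H](C[CH:2]CCC(=O)NOC(C)(C)C)C(O)=O.C(=O)(OC)[CH:9]=[CH2:1]>>C(C[C@H:2]([CH2:1][CH:9]C(=O)OC)C[C@@H](C(O)=O)N)C(=O)NOC(C)(C)C`. In kind, the step is an attack of a carbon radical on an alkene that carries an acceptor group.

The substrate carries its radical centre on C2, a carbon in the middle of the chain. One arm from C2 runs through two methylene groups to the amide carbonyl, whose nitrogen bears the tert-butoxy group. The other arm runs through one methylene group to the carbon that holds the amino and acid groups. In the methyl acrylate, C1 is the bare methylene end of the double bond and C9 bears the ester group. One new bond forms, C2-C1, and C1-C9 drops to a single bond. In the product, the radical centre sits on C9, beside the ester group.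

So what do the two bonds look like at the transition state, and what has happened to the double bond? The methyl acrylate side has C1-C9 measuring 1.32 Å at the path's reactant end. The saddle point shows C2-C1 of length 2.27 Å at the saddle point, alongside C1-C9 at 1.36 Å at the saddle. The product side has C2-C1 of length 1.56 Å at the product end, alongside C1-C9 at 1.48 Å at the end of the path.

Now the energies: barriers start from the partners' complex, as gas-phase free energy (low modes treated after Grimme, 1 atm and 298 K). A neural network potential named OrbMol v2 provided both geometries and energies. How high is the climb to that saddle point? The calculation arrives at a barrier that comes to 9.1 kcal/mol. And where does the step finish? This addition has a -15.3 kcal/mol reaction energy from the first minimum to the last. The barrier is counted from a single arrangement and conformer of the partners, and a lower one may exist. The potential was fitted to ωB97M-V/def2-TZVPD.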